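What could the forecaster see? It had the drawing of the step, with labels on the reacting atoms and the bonds that form and break marked: `C[N:2]([SiH3:3])[C:9](C1CCCC1)=[O:5]>>C/[N:2]=[C:9](\C1CCCC1)[O:5][SiH3:3]`. It also knew the level, the medium and what was being asked. It could see no number of the calculation, neither an energy nor a distance nor a charge.

What does the drawing itself say? On the left, N2 is bonded to three atoms: the carbon of a methyl group, Si3 of the silyl group, and C9. C9 also bears a cyclopentyl ring and is drawn double to O5. On the right, Si3 is bonded to O5, and C9 is drawn double to N2. So Si3-O5 forms and Si3-N2 breaks, while N2-C9 rises to a double bond and C9-O5 drops to a single bond. The methyl group stays on N2, and the cyclopentyl ring stays on C9.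

The step drawn here, read from left to right, is a 1,3-shift of a silyl group from nitrogen to oxygen.

How hard should this step be? The forecaster pictured one concerted motion. It pictured silicon bound to both N2 and O5 in the transition state, roughly pentacoordinate. The forecaster reasoned that silicon would tolerate such an arrangement. It argued that O5 would be a ready acceptor of the silyl group and that N2 would be an easy donor. The methyl group and the cyclopentyl ring were thought to have small effect. The forecaster concluded with a single figure for the barrier.

What should the transition state look like? The forecaster reasoned that the silicon-nitrogen bond would be the weaker and longer of the two bonds at silicon. It expected both bonds to be stretched by a similar fraction beyond their normal lengths. The transition state should therefore be central. The forecaster guessed one length for each of the two bonds.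

How high is the barrier, then? What follows is electronic energy at M06-2X/def2-TZVP on geometries from B3LYP-D3(BJ)/def2-SVP in the gas phase wherever nothing else is named, with each barrier counted from the reactant at its lowest located minimum. On that footing the calculation yields a 12.5 kcal/mol barrier in electronic energy above the reactant at its lowest located minimum at M06-2X/def2-TZVP//B3LYP-D3(BJ)/def2-SVP in the gas phase. The blind forecast of 24.0 kcal/mol for the barrier in electronic energy above the reactant at its lowest located minimum at M06-2X/def2-TZVP//B3LYP-D3(BJ)/def2-SVP in the gas phase was 11.5 kcal/mol too high. As for where the step ends, the calculation also has a 3.6 kcal/mol reaction energy in electronic energy between the separate, relaxed molecules of the two sides at M06-2X/def2-TZVP//B3LYP-D3(BJ)/def2-SVP in the gas phase.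

How long are the two bonds at silicon? Take the bond to nitrogen, where the computed path has Si3-N2 at 1.79 Å at the reactant end of the path, then Si3-N2 at 2.01 Å at the transition state. The forecast of 2.05 Å for Si3-N2 was 0.04 Å too long, which counts as a hit. Now the bond to oxygen, where the optimised structures carry Si3-O5 at 1.71 Å at the product end of the path, then Si3-O5 at 1.93 Å at the transition state. The forecast of 1.95 Å for Si3-O5 was 0.02 Å too long, which counts as a hit.

How is the charge shared out on the way up? By bond order is meant the Wiberg bond order in the IAO basis, by charge the IAO charge, at B3LYP-D3(BJ)/def2-SVP. Take the nitrogen, with -0.43 e on N2 at the reactant end of the path, then -0.35 e on N2 at the transition state. For the oxygen the computed values are -0.49 e on O5 at the reactant end of the path, then -0.55 e on O5 at the transition state. For silicon they are 0.75 e on Si3 at the reactant end of the path, then 0.78 e on Si3 at the transition state.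

How many stages does the path have? The path runs in one stage.

How far has each bond come at the transition state? Around silicon, the optimised structure shows Si3-N2 with a bond order of 0.47 at the transition state and Si3-O5 with a bond order of 0.46. The two bonds of the carbon in the middle appear as N2-C9 with a bond order of 1.55 and C9-O5 with a bond order of 1.27. Si3-O5 stands at 59% of its change in bond order, and Si3-N2 stands at 46% of its change in bond order. On average the two forming and breaking bonds stand at 52% of their change in bond order. The blind forecast that the transition state would be central holds: this is a central transition state.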